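In `CC(=O)[N-:8][N+:4](C)=[CH2:1].COC[CH:5]=[CH2:2]>>COC[C@H:5]1[N:8](C(C)=O)[N:4](C)[CH2:1][CH2:2]1`, the new bonds to be made are C1-C2 and N8-C5. C1-N4 drops to a single bond, and C2-C5 drops to a single bond. C1 remains bonded to N4, C2 remains bonded to C5, and every atom of both molecules stays in the product.

The step drawn here, read from left to right, is a 1,3-dipolar cycloaddition of an azomethine imine to an alkene.

Which atoms of the azomethine imine `[CH2:1]=[N+:4](C)[N-:8]C(C)=O` take part? Three atoms in a row carry the change: C1, N4 and N8. C1 is a methylene end, joined to N4 by a double bond. N4 bears a methyl group and a positive formal charge. N8 is joined to N4 by a single bond, and it bears an acetyl group and a negative formal charge. The acetyl group is attached to N8 through its carbonyl carbon, so the negative nitrogen stands directly next to a carbonyl group.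

Which atoms of the alkene `[CH2:2]=[CH:5]COC` take part? Both carbons of its double bond do. C2 is a methylene end and bears two hydrogens and no other group. C5 bears one hydrogen and a methoxymethyl group, whose methylene carbon is attached to C5 and whose oxygen carries a methyl group. The oxygen therefore stands one carbon away from C5.

Which end of the alkene goes to which end of the azomethine imine? The drawn product answers this. The methylene end C2 is joined to the methylene end C1, and C5, the carbon with the methoxymethyl group, is joined to N8, the nitrogen with the acetyl group.

What does the product look like? The product `COC[C@@H:5]1[CH2:2][CH2:1][N:4](C)[N:8]1C(C)=O` holds a five-membered ring of three carbons and two neighbouring nitrogens, and it is drawn with no formal charges. Going round that ring from C1, one passes C2, C5, N8 and N4, and then returns to C1. N4 keeps its methyl group, N8 keeps its acetyl group, and C5 keeps its methoxymethyl group and its hydrogen. C5 is the one stereocentre drawn in the product.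

Which shape does the transition state of this step have? It has the endo shape.

At B3LYP-D3(BJ)/def2-SVP in the gas phase: electronic energies, counted from the complex of the two partners; a bond's progress is the share made of its change in Wiberg bond order between the path's two ends. The step has a barrier of 9.6 kcal/mol and a reaction energy of -38.9 kcal/mol. The saddle point has C1-C2 at 2.18 Å (bond order 0.37) and N8-C5 at 2.34 Å (bond order 0.26). On the mean the two forming bonds have come 32% of their way at the saddle point; the 120 steps of its class computed alike show a median of 31%, eight of ten between 27% and 34%: this step lies inside that span. Halved at the median of their reaction energies, -37.5 kcal/mol, these steps show a median of 31% at the saddle points of the more downhill half and of 32% in the other half: within a point of each other: in this class the two halves do not part; this step is of the more downhill half. Taken class by class, 87 classes computed alike: the classes' saddle points lie at a median of 27% in the third with the most downhill median reaction energies (-107.9 kcal/mol to -31.5 kcal/mol), 39% in the middle third, 51% in the third at the uphill end (-9.5 kcal/mol to +39.7 kcal/mol); this step's class, at -37.5 kcal/mol, belongs to the first third; for related steps textbooks know this direction, the more downhill the earlier the saddle point, as the Hammond postulate. On a next step of this step's class allow for 4 points to either side of the class's median: eight of ten or more of its steps lie within that.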